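In `c1ccc([C:8]2=[N:5][C@@H:6](C3CC3)[CH2:2]2)cc1>>c1ccc([C:8](/[N:5]=[CH:6]/C2CC2)=[CH2:2])cc1`, four bonds have to change: C2-C6 breaks, C2-C8 rises to a double bond, N5-C6 rises to a double bond, and C8-N5 drops to a single bond. That comes to one bond broken and three bonds changing order, and those three join atoms that are already bonded in the reactant. The starting material is `c1ccc(C2=N[C@@H](C3CC3)C2)cc1` and the product is `C=C(/N=C/C1CC1)c1ccccc1`. The step drawn here, read from left to right, is a four-electron ring opening of a 1-azetine.

Take the reactant apart as a chemist at the bench reads a drawing. It is built on a four-membered ring that holds one nitrogen and three carbons. Walking round it, C8 is double-bonded to N5, N5 is single-bonded to C6, C6 is single-bonded to C2, and C2 is single-bonded back to C8. Now the substituents. C8 carries a phenyl group, attached directly to the carbon end of the ring's double bond. C6 carries one hydrogen and a cyclopropyl group, and it is the one stereocentre of the reactant as drawn. C2 is a plain methylene with two hydrogens and no substituent. N5 bears no group of its own.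

So the cyclopropyl group stands on C6, one of the two atoms of the breaking bond, and the other atom of that bond, C2, has only its hydrogens. The phenyl group stands on C8, which is bonded to both C2 and N5.

Now the product. With C2-C6 broken, the ring is open and the same atoms read as a chain, running C2, C8, N5, C6. C2 is a terminal methylene, double-bonded to C8. C8 still has its phenyl group and is single-bonded to N5. N5 is double-bonded to C6, which still has its hydrogen and its cyclopropyl group, and the stereocentre at C6 is gone as drawn. The two double bonds stand on either side of C8-N5. Nothing is added and nothing leaves, and no hydrogen changes its carbon: the two structures are isomers.

Counted from the minimum at the reactant end of the path, the energies are electronic, at B3LYP-D3(BJ)/def2-SVP in the gas phase; how far a bond has come is measured by the share made of its change in Wiberg bond order from end to end of the path. The step has a barrier of 30.0 kcal/mol and a reaction energy of -6.3 kcal/mol. The saddle point has C2-C6 at 2.10 Å (bond order 0.57). The 284 steps of its class, computed alike, have a median of 46% for how far the breaking bond has come at the saddle point, and eight of ten lie between 44% and 50%; here it is 45%: this step lies at the lower edge of that span, within a point of its end. Cut in two at their median reaction energy, -6.2 kcal/mol, these steps part so: the more downhill half has its saddle points at a median of 45%, the other half at 47%: in this class the bonds have come less far at the saddle points of the more downhill steps; this step is of the more downhill half. From class to class: of the 87 classes computed alike, the third whose median reaction energies are the most downhill (-107.9 kcal/mol to -31.5 kcal/mol) has its classes' saddle points at a median of 27%, the middle third 39%, the third at the uphill end (-9.5 kcal/mol to +39.7 kcal/mol) 51%; this step's class, at -6.2 kcal/mol, is of the last third; for related steps textbooks know this direction, the more downhill the earlier the saddle point, as the Hammond postulate. A next step of this step's class has 4 points to allow for around the class's median: eight of ten or more of its steps keep within that; less far the more downhill that next step is.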